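Two bonds have to be made in `O=[C:4]=[CH:8]Cl.FC(F)(F)c1cccc([CH:7]=[O:5])c1>>O=[C:4]1[C@H:8](Cl)[C@@H:7](c2cccc(C(F)(F)F)c2)[O:5]1`: C8-C7 forms between the chlorine-bearing carbon of the ketene and the aldehyde carbon, and C4-O5 forms between the central carbon of the ketene and the aldehyde oxygen. Of the two double bonds involved, C8-C4 drops to a single bond and C7-O5 drops to a single bond, and neither is cut. The oxygen on C4 stays outside the new ring as the carbonyl oxygen; C8 keeps its chlorine and its hydrogen, and C7 keeps its hydrogen and its aryl ring, which carries the trifluoromethyl group meta to C7. The product `O=C1O[C@H](c2cccc(C(F)(F)F)c2)[C@H]1Cl` contains a four-membered ring, with the chlorine and the aryl group on neighbouring ring carbons and the carbonyl group next to the ring oxygen. As drawn, from left to right, this step is a [2+2] cycloaddition of a ketene with a carbonyl compound to a beta-lactone.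

Three questions open from here. How high is the saddle point that connects these structures? From which starting point is that height counted? How far does the number move when the method for the energy changes and the geometries stay as they are? A barrier belongs to one saddle point, yet it can be quoted as several numbers, each of them correct once its zero and its method are named. Barriers are counted from the separated molecules; unless something else is named they are given in electronic energy, in the gas phase, at ωB97M-V/def2-TZVP//B3LYP-D3(BJ)/def2-SVP. The saddle point of the step comes out with a 16.4 kcal/mol barrier in electronic energy above the separated molecules at ωB97M-V/def2-TZVP//B3LYP-D3(BJ)/def2-SVP in the gas phase.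

Two molecules can also meet before they react. The same saddle point then carries a 21.6 kcal/mol barrier in electronic energy above the complex of the two partners at ωB97M-V/def2-TZVP//B3LYP-D3(BJ)/def2-SVP in the gas phase. The same two starting points can be compared at the level used for the structures. Counted from the complex of the two partners the barrier in electronic energy at B3LYP-D3(BJ)/def2-SVP in the gas phase is 7.3 kcal/mol higher than counted from the separated molecules. Keep basis-set superposition in mind: with a double-zeta basis, partners that sit close use each other's basis functions, so the complex and the saddle point both come out a few kcal/mol too low relative to the separated molecules.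

The method is the second thing that varies here, and the structures stay fixed while it does. Keeping the structures of the saddle point and of the minima on both sides as B3LYP-D3(BJ)/def2-SVP gave them, the barrier in electronic energy above the separated molecules in the gas phase is 9.8 kcal/mol at B3LYP-D3(BJ)/def2-SVP, 16.2 kcal/mol at M06-2X/6-311+G(d,p), 8.2 kcal/mol at PBE0-D3(BJ)/def2-SVP, 9.3 kcal/mol at PBE0-D3(BJ)/def2-TZVP and 16.4 kcal/mol at ωB97M-V/def2-TZVP. Three of these numbers can be set beside the one from the method that produced the geometries. For the first alternative in that series, set against B3LYP-D3(BJ)/def2-SVP, M06-2X/6-311+G(d,p)//B3LYP-D3(BJ)/def2-SVP raises the barrier, counted from the separated molecules, by 6.4 kcal/mol, both in electronic energy in the gas phase. For the second, set against B3LYP-D3(BJ)/def2-SVP, PBE0-D3(BJ)/def2-SVP//B3LYP-D3(BJ)/def2-SVP lowers the barrier, counted from the separated molecules, by 1.7 kcal/mol, both in electronic energy in the gas phase. For the third, set against B3LYP-D3(BJ)/def2-SVP, PBE0-D3(BJ)/def2-TZVP//B3LYP-D3(BJ)/def2-SVP moves the barrier, counted from the separated molecules, by 0.5 kcal/mol, which counts as about the same, both in electronic energy in the gas phase.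

What remains is the end of the path, the minimum that contains the four-membered ring. The step shows a reaction energy of -29.5 kcal/mol in electronic energy between the minima at the two ends of the path at ωB97M-V/def2-TZVP//B3LYP-D3(BJ)/def2-SVP in the gas phase. The same path has a reaction energy of -25.8 kcal/mol in electronic energy between the minima at the two ends of the path at B3LYP-D3(BJ)/def2-SVP in the gas phase.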